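Let us take this one slowly, and begin with nothing but the drawing. The reactant is `C=C=C(C)N=C`, and with labels on the reacting atoms it reads `C=[C:1]=[C:2](C)[N:5]=[CH2:6]`. What sits where? C1 is the middle carbon of a cumulated pair of double bonds: on one side it is doubly bonded to an unlabelled methylene end, on the other side to C2. C2 carries a methyl group and is singly bonded to the nitrogen N5. N5 in turn is doubly bonded to C6, a terminal carbon with two hydrogens, and one of those hydrogens is H6.

Now look at the product, `C=[CH:1][C:2](C)=[N+:5]=[CH-:6]`. H6 has left C6 and stands on C1. So C6-H6 breaks and C1-H6 forms. In the drawing C2-C1 drops to a single bond, and C2-N5 rises to a double bond. The drawn product also puts a positive formal charge on N5 and a negative one on C6, which keeps only one hydrogen. The methylene end and the methyl group are the same on both sides of the arrow.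

How does the hydrogen get across? Count the atoms on the way round: C1, C2, N5, C6 and H6. The reacting atoms form a ring of five atoms at the transition state.

That leaves you with questions the drawing cannot answer. How high is the climb? Where on the path does the transition state lie? And where do the two bonds to H6 stand when you get there?

Two conventions, then we walk. On energies, barriers are counted from the minimum at the reactant end of the path; unless something else is named they are given in electronic energy, in the gas phase, at B3LYP-D3(BJ)/def2-SVP. On bonds, the bond orders are of Wiberg's kind, in the IAO basis.

Start near the reactant end and keep your eye on H6 and its two carbon partners. The calculation gives this much: 6% into the stretch of the path in which the bonds change, the electronic energy at B3LYP-D3(BJ)/def2-SVP in the gas phase stands at 23.8 kcal/mol above the minimum at the reactant end of the path; C1-H6 is 1.89 Å long (bond order 0.07), C6-H6 is 1.13 Å long (0.86).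

Where is the top? According to the calculation, the transition state comes at 38% of the stretch of the path in which the bonds change. Look at H6 between its two carbons at that place: 38% into the stretch of the path in which the bonds change, the electronic energy at B3LYP-D3(BJ)/def2-SVP in the gas phase stands at 44.3 kcal/mol above the minimum at the reactant end of the path; C1-H6 is 1.36 Å long (bond order 0.51), C6-H6 is 1.50 Å long (0.41). Which of the two bonds has come further there? In the calculation C6-H6 and C1-H6 are about equally far along at the transition state. As for the position of the saddle point, judged by how far the bond changes have come, the transition state is central. Does the change come in separate episodes? The calculation finds that along the path the bonds change in one stage.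

So how high is it? The path's own top corresponds to a barrier of 44.3 kcal/mol in electronic energy above the minimum at the reactant end of the path at B3LYP-D3(BJ)/def2-SVP in the gas phase. Beside it, on the same geometries, the calculation gives a barrier of 48.5 kcal/mol in electronic energy above the minimum at the reactant end of the path at ωB97M-V/def2-TZVP//B3LYP-D3(BJ)/def2-SVP in the gas phase.

Now step past the top toward the product end. Ask again how long the two bonds to H6 are, and how much energy the molecule still holds above its starting minimum. The calculation places you here: 74% into the stretch of the path in which the bonds change, the electronic energy at B3LYP-D3(BJ)/def2-SVP in the gas phase stands at 34.5 kcal/mol above the minimum at the reactant end of the path; C1-H6 is 1.12 Å long (bond order 0.85), C6-H6 is 1.98 Å long (0.08).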